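`C[Si-:1](C)[S@@H+:7]CC1CCC1`

In the reaction as drawn, two methyl groups sit on the silicon atom Si1, while the sulfur atom S7 next to it bears the hydrogen H7 and a cyclobutylmethyl group, whose methylene carbon links S7 to a four-membered carbon ring: `C[Si-:1](C)[S@@H+:7]CC1CCC1>>C[SiH:1](C)[S:7]CC1CCC1`.

As drawn, from left to right, this step is a shift of a hydrogen from sulfur to silicon in the Lewis adduct of a silylene with a single thiol molecule, the second half of the insertion into the S-H bond, computed in the gas phase.

The reactant, `C[Si-:1](C)[SH+:7]CC1CCC1`, is one molecule with two formal charges on neighbouring atoms: a negative charge on Si1 and a positive charge on S7. Si1 carries no hydrogen on this side and has three bonds, as does S7. The product, `C[SiH:1](C)[S:7]CC1CCC1`, is one uncharged molecule. The former H7 is bonded to Si1 there, which gives that atom four bonds, and S7 has two. The two structures are isomers, with the same atoms in one molecule on each side. Read from left to right, one bond is new, Si1-H7, and one is gone, S7-H7.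

Throughout this class one molecule becomes another; the two reaction energies told here are taken between the reactant and the product, each at its lowest located minimum, as the product side's energy less the reactant side's; everything here is at B3LYP-D3(BJ)/def2-SVP in the gas phase, the geometries and harmonic frequencies too. The electronic reaction energy of this step, -51.6 kcal/mol, becomes -50.8 kcal/mol with zero-point energy: the correction amounts to +0.8 kcal/mol. Zero-point energy is what vibrations hold even at absolute zero, and the correction is its change from the reactant side to the product side; no molecule is gained or lost here, so the correction reflects stiffer or softer vibrations, not more or fewer of them. Across all classes, over 17,607 computed steps in which one molecule becomes another (none larger than 26 non-hydrogen atoms), the median correction is 0.0 kcal/mol, four in five from -0.9 kcal/mol to +1.9 kcal/mol; for a step whose class is not counted, that gives the rule by the count of molecules: the electronic reaction energy as it stands, margin 1.9 kcal/mol. For the 141 steps counted in this class alone the correction has a median of +0.8 kcal/mol and spans +0.7 kcal/mol to +1.0 kcal/mol in four cases of five; this step's own correction lies inside that range. The class's rule gives a further step's reaction energy with zero-point energy as its electronic reaction energy plus 0.8 kcal/mol, and its margin is 0.2 kcal/mol, that range's farthest reach from its median, which covers at least four in five of the counted steps; a margin here is on the correction alone, not on the reaction energy's own accuracy. This step by the count of molecules: -51.6 kcal/mol unchanged, against -50.8 kcal/mol from the calculation, a gap of 0.8 kcal/mol, inside the count's margin of 1.9 kcal/mol. The class's rule on this step: -51.6 kcal/mol plus 0.8 kcal/mol gives -50.8 kcal/mol, which is the computed value to the tenth; here the class's rule comes nearer.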